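In `COC(=O)[C:6]1=[C:2](C(C)(C)C)[CH2:8][C:3](=[O:9])[CH2:4]1>>COC(=O)[C:6]([C:2](C(C)(C)C)=[CH2:8])=[CH2:4].[C-:3]#[O+:9]` two bonds have to be broken, C8-C3 and C4-C3, and both belong to the carbonyl carbon C3. What has to be made is bond order in bonds already present: C8-C2 rises to a double bond, C6-C4 rises to a double bond and C3-O9 rises to a triple bond, while C2-C6 drops to a single bond.

The starting material, `COC(=O)[C:6]1=[C:2](C(C)(C)C)[CH2:8][C:3](=[O:9])[CH2:4]1`, is a ketone in a five-membered ring that also holds one carbon-carbon double bond. Going round that ring from the carbonyl carbon C3, one meets the methylene carbon C8, then C2, then C6, then the methylene carbon C4, which is bonded to C3 again. The ring double bond joins C2 and C6. C2 bears the tert-butyl group and C6 bears the methyl ester group, so each end of that double bond carries one substituent and neither carries a hydrogen. C8 and C4 each carry two hydrogens and no other group. The tert-butyl group therefore stands next to C8, and the ester group stands next to C4. The products are the diene `C=C(C(=C)C(C)(C)C)C(=O)OC` and carbon monoxide `[C-]#[O+]`.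

The step drawn here, read from left to right, is a cheletropic loss of carbon monoxide from a cyclic ketone to a diene.

Take the step as a chemist takes it apart on a sketch. One molecule goes in and two come out. C3 leaves with O9 as one small molecule and takes no other atom with it, and the ketone oxygen O9 stays on C3 throughout. The four carbons left behind remain one open chain, running C8, C2, C6, C4. C8 and C4 are now the two methylene ends of the diene, each with its two hydrogens. C2 and C6 are the two inner carbons of the diene, joined to each other by C2-C6. The tert-butyl group stays on C2 and the ester group stays on C6, so both substituents of the product stand on those inner carbons. The ester group itself has no bond among those that change as drawn.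

A bond's progress is the share made of its change in Wiberg bond order from end to end of the path; the energies, electronic, in the gas phase, at B3LYP-D3(BJ)/def2-SVP, count from the minimum at the reactant end of the path. This step's barrier is 57.9 kcal/mol and its reaction energy +32.4 kcal/mol. The saddle point has C8-C3 at 2.19 Å (bond order 0.36) and C4-C3 at 2.07 Å (bond order 0.43). At the saddle point the two breaking bonds have come 60% of their way on the mean; its class, 333 steps computed alike, has a median of 58%, with eight of ten from 56% to 60%: this step lies at the upper edge of that span, within a point of its end. Of these steps the half with a reaction energy of +28.4 kcal/mol or under has its saddle points at a median of 57%, the other half at 58%: within a point of each other: in this class the two halves do not part; this step is of the more uphill half. Its class beside two others computed alike, in the order of their median reaction energies; each gives that median and the median of how far the bonds have come at the saddle points: a Diels-Alder reaction, 3,848 steps: -34.9 kcal/mol, 35%; a 1,3-dipolar cycloaddition of a nitrone to an alkene, 415 steps: -20.9 kcal/mol, 39%; this step's class, 333 steps: +28.4 kcal/mol, 58%. Within 2 points of the median of this step's class: there lie eight of ten or more of its steps, and so much a next step of the class has to allow for. B3LYP-D3(BJ)/def2-SVP puts this step's reaction energy too high: on the same geometries ωB97M-V/def2-TZVP gives +26.6 kcal/mol. At ωB97M-V/def2-TZVP the median reaction energy for this step's class would be about +24 kcal/mol in place of +28.4 kcal/mol.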